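The bonds to be made and broken can be read off the labelled reaction: `C[Se@:2](=[O:4])[C:6](C)(C(C(F)F)C(F)F)[CH3:3]>>C[Se:2][OH:4].C[C:6](C(C(F)F)C(F)F)=[CH2:3]`. As drawn, from left to right, this step is a selenoxide syn elimination. H3-O4 is the new bond, and H3-C3 and C6-Se2 are the two that break. In the reactant, `C[Se@:2](=[O:4])[C:6](C)([CH3:3])C(C(F)F)C(F)F`, Se2 carries a methyl group, the oxygen O4 and the carbon C6, and it is drawn with a defined configuration. C6 carries three carbon groups: a methyl group, the methyl carbon C3, and a carbon bearing one hydrogen and two difluoromethyl groups. H3 is one of the three hydrogens on C3. Each fluorine-bearing carbon stands two bonds from C6. H3 passes from C3 to O4. The selenium and oxygen leave as one molecule, `C[Se:2][OH:4]`, in which O4 holds the former H3 and the selenium-oxygen link is drawn single. The carbon part leaves as the alkene `[CH2:3]=[C:6](C)C(C(F)F)C(F)F`: C3-C6 rises to a double bond, and C3 is now a methylene end. Each barrier stands above the reactant at its lowest located minimum; the barriers told here are electronic energies, all at B3LYP-D3(BJ)/def2-SVP; every structure stays as optimised in the gas phase; a solvent model changes the energy alone. The barrier of this step is 18.4 kcal/mol in a conductor-like polarizable continuum model of acetonitrile, 18.3 kcal/mol in the SMD (solvation model based on density) continuum model of acetonitrile; the shift with the change of model is -0.1 kcal/mol. Among the steps counted for the class, 148 in all, the barrier shifts by a median of -0.4 kcal/mol, in eight of ten steps by -0.7 kcal/mol to -0.1 kcal/mol; this step, itself counted, lies at the upper edge of that span. If a further step of this class is in question, the class's rule gives that step's barrier in the SMD model of acetonitrile as the one in the conductor-like model of acetonitrile less 0.4 kcal/mol; the margin on that is 0.3 kcal/mol, the farthest that the span runs from its median; what the margin covers is the shift's spread among the counted steps, not a model's error; the margin of this class is larger than half of its median shift (0.3 kcal/mol against 0.4 kcal/mol): in eight of ten counted steps the barrier shifts the same way, by -0.7 kcal/mol at one end and -0.1 kcal/mol at the other, so the class gives the direction and not the size. Worked through for this step, 18.4 kcal/mol less 0.4 kcal/mol equals 18.0 kcal/mol; in the SMD model of acetonitrile the calculation finds 18.3 kcal/mol; the gap, 0.3 kcal/mol, lies inside the margin; the barrier in the conductor-like model of acetonitrile, left as it is, lies 0.1 kcal/mol from the value computed in the SMD model of acetonitrile: nearer than the rule's estimate. On the same geometries the more reliable ωB97M-V/def2-TZVP puts this step's gas-phase barrier 7.7 kcal/mol higher than B3LYP-D3(BJ)/def2-SVP does.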